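Start with the groups around the reacting atoms in `O=[N+]([O-])c1ccc(S[C:2]([O:9][CH2:6][CH:5]=[CH2:8])=[S:3])cc1`. The central carbon C2 has three neighbours: S3 by a double bond, O9 by a single bond, and a second sulfur by a single bond. That second sulfur leads to a benzene ring with a nitro group para to it. O9 carries an allyl chain through the methylene carbon C6; C6 is joined to the methine carbon C5, and C5 is joined by a double bond to the terminal methylene carbon C8. The drawn product is `O=[N+]([O-])c1ccc(S[C:2](=[O:9])[S:3][CH2:8][CH:5]=[CH2:6])cc1`. The step drawn here, read from left to right, is a concerted [3,3] rearrangement of an O-allylic thiono compound to the S-allylic thiolo compound.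

The S3-C8 bond forms and the O9-C6 bond breaks. Between these two bonds, C2-O9 rises to a double bond, S3-C2 drops to a single bond, C6-C5 rises to a double bond and C5-C8 drops to a single bond. At the saddle point the reacting atoms S3, C2, O9, C6, C5 and C8 form a ring of six atoms, in the boat shape. In the product, C2 bears O9 as a carbonyl oxygen alongside its two sulfurs, S3 bears the allyl chain through C8, and C6 is the terminal methylene carbon of that chain.

Both barriers are electronic energies in the gas phase, counted from the reactant at its lowest located minimum, on geometries from B3LYP-D3(BJ)/def2-SVP. At B3LYP-D3(BJ)/def2-SVP this step's barrier is 24.4 kcal/mol, at B3LYP-D3(BJ)/def2-TZVP 23.1 kcal/mol: a move by -1.3 kcal/mol. That move has a median of -1.4 kcal/mol in its class (201 steps computed alike) and runs from -2.1 kcal/mol to -0.8 kcal/mol in eight of ten: this step lies inside that span. What carries over to a next step computed alike is the barrier at B3LYP-D3(BJ)/def2-SVP plus the class's median, with an allowance of 0.7 kcal/mol, as an estimate of the barrier at B3LYP-D3(BJ)/def2-TZVP: in the class itself that held for eight of ten or more of the steps. Left as it stands, this step's 24.4 kcal/mol at B3LYP-D3(BJ)/def2-SVP lies 1.3 kcal/mol from its barrier at B3LYP-D3(BJ)/def2-TZVP; the class's median added gives a sum of 23.0 kcal/mol, 0.1 kcal/mol away: within the allowance. This step is one of the 201 steps counted.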